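`Clc1ccccc1[C:1]#[N+:3][O-:5].COC(=O)[C:8]#[C:7]C(F)(F)F`

The ring of five reacting atoms at the saddle point of this step runs from C1 through N3, O5, C8 and C7 back to C1, and every bond that changes lies in it; the reaction as drawn is `Clc1ccccc1[C:1]#[N+:3][O-:5].COC(=O)[C:8]#[C:7]C(F)(F)F>>COC(=O)[c:8]1[o:5][n:3][c:1](-c2ccccc2Cl)[c:7]1C(F)(F)F`. One partner, `[O-:5][N+:3]#[C:1]c1ccccc1Cl`, is a nitrile oxide. Its C1 carries a benzene ring with chlorine on the neighbouring ring position, and C1 is triply bonded to N3. N3 bears a formal positive charge, and O5, its other neighbour, bears a formal negative charge. The other partner, `COC(=O)[C:8]#[C:7]C(F)(F)F`, is an alkyne with two different ends: C8 carries the methyl ester group, C7 carries the trifluoromethyl group, and C7-C8 is a triple bond. Reading across the arrow, C1 gains C7 as a neighbour and O5 gains C8. Two bonds form in the same step, C1-C7 and O5-C8. C1-N3 drops to a double bond, and C7-C8 drops to a double bond. N3-O5 is drawn as a single bond on both sides of the arrow. The product, `COC(=O)[c:8]1[o:5][n:3][c:1](-c2ccccc2Cl)[c:7]1C(F)(F)F`, is an isoxazole that bears no formal charges. In it, C8 stands between O5 and C7 and keeps the ester group, C7 keeps the trifluoromethyl group, and C1 keeps the chlorinated benzene ring. The drawn connectivity therefore places the ester-bearing carbon on oxygen and the carbon with the trifluoromethyl group on C1.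

No structure was relaxed in a solvent: each number there rests on single points at the gas-phase geometries and is set against the gas phase; energies are electronic, at B3LYP-D3(BJ)/def2-SVP, the barrier counted from the complex of the two partners; 0.5 kcal/mol or less counts as about the same. For this step the calculation finds a barrier of 17.3 kcal/mol in the gas phase. The chlorine stands on the benzene ring, outside the five reacting atoms. For acetonitrile, the conductor-like model lowers the barrier by 0.8 kcal/mol; SMD lowers it by 0.8 kcal/mol. The ester group stays on C8 and the trifluoromethyl group stays on C7 across the arrow. For toluene, the conductor-like model lowers the barrier by 0.4 kcal/mol; SMD lowers it by 0.3 kcal/mol: both count as about the same as in the gas phase. In the drawn product, O5 has N3 and C8 as its two neighbours. In the conductor-like model the barrier comes out about the same in acetonitrile and in toluene: 0.4 kcal/mol apart. The charges are IAO charges. The labelled atoms are, as drawn, C1, N3 and O5 of the nitrile oxide and C7 and C8 of the alkyne; C1-C7 and O5-C8 form at them, and the orders of C1-N3, N3-O5 and C7-C8 change. At the transition state the labelled atoms bear about as much charge, signs aside, as at the reactant end of the path. Of every 100 steps computed alike whose labelled atoms bear about as much charge, signs aside, at the transition state, acetonitrile in the conductor-like model lowers the barrier in 51, leaves it about the same in 33 and raises it in 16: this step is one of the 51 with the lower barrier; in SMD acetonitrile lowers this step's barrier.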